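Look at what is drawn: `CCC[CH2:3][OH:7].CC[C:4](C(F)F)=[O:8]>>CCC[CH:3]=[O:7].CC[C@H:4](C(F)F)[OH:8]`. On the left, C3 carries a propyl chain, O7 with its H7, and H3; C4 carries an ethyl group and a difluoromethyl group, and it is double-bonded to O8. As drawn, from left to right, this step is an uncatalysed transfer of two hydrogens from an alcohol to a carbonyl group. Read the labels and you can name the changes: H3-C3 and O7-H7 break, while H3-C4 and H7-O8 form. C4-O8 drops to a single bond, and C3-O7 rises to a double bond.

How high is the barrier to all this? And how far does that number differ from one level to another? The saddle point and the minima on both sides were optimised at B3LYP-D3(BJ)/def2-SVP; every other level you meet here is a single point on those geometries. Energies are given in electronic energy at B3LYP-D3(BJ)/def2-SVP in the gas phase and a barrier is counted from the separated molecules, unless something else is named.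

The calculation gives a barrier of 18.1 kcal/mol above the separated molecules, in electronic energy at B3LYP-D3(BJ)/def2-SVP in the gas phase. And the two sides? They come out with a reaction energy that comes to -3.9 kcal/mol between the separate, relaxed molecules of the two sides, in electronic energy at B3LYP-D3(BJ)/def2-SVP in the gas phase.

Now the single points, one at a time. The first yields a barrier of 24.9 kcal/mol above the separated molecules, in electronic energy at B3LYP/def2-SVP//B3LYP-D3(BJ)/def2-SVP in the gas phase. Beside it stands a reaction energy that comes to -3.7 kcal/mol between the separate, relaxed molecules of the two sides, in electronic energy at B3LYP/def2-SVP//B3LYP-D3(BJ)/def2-SVP in the gas phase. What is the shift? From B3LYP-D3(BJ)/def2-SVP to B3LYP/def2-SVP//B3LYP-D3(BJ)/def2-SVP the barrier, counted from the separated molecules, rises by 6.8 kcal/mol; both barriers are in electronic energy in the gas phase.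

A different basis set next: you get a barrier of 27.9 kcal/mol above the separated molecules, in electronic energy at B3LYP/6-31G(d)//B3LYP-D3(BJ)/def2-SVP in the gas phase, and for the two sides you get a reaction energy that comes to -3.3 kcal/mol between the separate, relaxed molecules of the two sides, in electronic energy at B3LYP/6-31G(d)//B3LYP-D3(BJ)/def2-SVP in the gas phase. From B3LYP-D3(BJ)/def2-SVP to B3LYP/6-31G(d)//B3LYP-D3(BJ)/def2-SVP the barrier, counted from the separated molecules, rises by 9.8 kcal/mol; both barriers are in electronic energy in the gas phase.

What about another functional on the basis set you started with? Here you find a barrier of 21.2 kcal/mol above the separated molecules, in electronic energy at ωB97X-D/def2-SVP//B3LYP-D3(BJ)/def2-SVP in the gas phase, along with a reaction energy that comes to -3.8 kcal/mol between the separate, relaxed molecules of the two sides, in electronic energy at ωB97X-D/def2-SVP//B3LYP-D3(BJ)/def2-SVP in the gas phase. From B3LYP-D3(BJ)/def2-SVP to ωB97X-D/def2-SVP//B3LYP-D3(BJ)/def2-SVP the barrier, counted from the separated molecules, rises by 3.1 kcal/mol; both barriers are in electronic energy in the gas phase.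

Keep that functional and change the basis set. On those same geometries you now have a barrier of 25.2 kcal/mol above the separated molecules, in electronic energy at ωB97X-D/6-311+G(d,p)//B3LYP-D3(BJ)/def2-SVP in the gas phase, along with a reaction energy that comes to -3.6 kcal/mol between the separate, relaxed molecules of the two sides, in electronic energy at ωB97X-D/6-311+G(d,p)//B3LYP-D3(BJ)/def2-SVP in the gas phase. From B3LYP-D3(BJ)/def2-SVP to ωB97X-D/6-311+G(d,p)//B3LYP-D3(BJ)/def2-SVP the barrier, counted from the separated molecules, rises by 7.1 kcal/mol; both barriers are in electronic energy in the gas phase.

One functional remains, on that same basis set. It brings a barrier of 25.5 kcal/mol above the separated molecules, in electronic energy at M06-2X/6-311+G(d,p)//B3LYP-D3(BJ)/def2-SVP in the gas phase, and with it a reaction energy that comes to -4.5 kcal/mol between the separate, relaxed molecules of the two sides, in electronic energy at M06-2X/6-311+G(d,p)//B3LYP-D3(BJ)/def2-SVP in the gas phase. From B3LYP-D3(BJ)/def2-SVP to M06-2X/6-311+G(d,p)//B3LYP-D3(BJ)/def2-SVP the barrier, counted from the separated molecules, rises by 7.4 kcal/mol; both barriers are in electronic energy in the gas phase.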